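`FC(F)(F)[C:4]#[N+:3][O-:6].COC[C:8]#[N:1]>>COC[c:8]1[o:6][n:3][c:4](C(F)(F)F)[n:1]1`

`C=C[C:4]#[N+:3][O-:6].COC[C:8]#[N:1]>>C=C[c:4]1[n:3][o:6][c:8](COC)[n:1]1`

Read from left to right, both reactions drawn here are of one class: each is a 1,3-dipolar cycloaddition of a nitrile oxide to a cyano group.

The single change between the two drawings sits on C4 of the nitrile oxide: the trifluoromethyl member has a trifluoromethyl group there, and the vinyl member has a vinyl group. Everything else is shared. In each nitrile oxide, C4 is triple-bonded to N3 and N3 is joined to O6, with a formal plus charge on N3 and a formal minus charge on O6. The partner in both reactions is a plain nitrile: C8 is triple-bonded to N1 and carries a methoxymethyl group. Two bonds form, C4-N1 and O6-C8. No bond breaks as drawn: C4-N3, N3-O6 and N1-C8 all stay on as bonds of the new ring, and neither triple bond is left in the product. The changed group stands directly on C4, an atom that gains a new bond, and none of its own atoms is a reacting atom. The vinyl double bond is still there in the product. Each product is an oxadiazole, a five-membered ring of C4, N3, O6, C8 and N1, with the changed group on C4 and the methoxymethyl group on C8.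

The level and the medium stay the same throughout: B3LYP-D3(BJ)/def2-SVP, in the gas phase; each structure is optimised at B3LYP-D3(BJ)/def2-SVP, and the harmonic frequencies are computed on it at the same level; the two barriers have the same kind of zero: the separated molecules; no lower barrier is named where the two lie within 1.0 kcal/mol; the free energies are for 298.15 K, each molecule taken as an ideal gas at 1 atm; from two separated molecules a barrier in free energy also counts the free motion that is lost when the two move as one at the saddle point, which the electronic energy leaves out.

In electronic energy, the trifluoromethyl member has a barrier of 8.9 kcal/mol and the vinyl member one of 7.3 kcal/mol; the vinyl member's is the lower by 1.6 kcal/mol.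

For the trifluoromethyl member the barrier in free energy is 21.9 kcal/mol, for the vinyl member it is 20.4 kcal/mol, a gap of 1.5 kcal/mol with the vinyl member as the lower.

The change from electronic energy to free energy moves the trifluoromethyl member's barrier by +13.0 kcal/mol and the vinyl member's by +13.1 kcal/mol; the gap, the vinyl member's barrier less the trifluoromethyl member's, goes from -1.6 kcal/mol to -1.5 kcal/mol: a move of 0.1 kcal/mol.

With 60 pairs of 45 reactions of this class counted, a gap moves by 0.7 kcal/mol in the median where a barrier moves by 12.4 kcal/mol (sizes alone), and by 1.2 kcal/mol or less in eight pairs of ten; of the 44 pairs whose gap is called in electronic energy, the order in free energy is the same in 36, the reverse in none and too close to call in 8; this pair is one of those counted.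

With a further pair of the class in view, the gap in electronic energy stands for the gap in free energy, give or take 1.2 kcal/mol in eight cases of ten; against a gap's 0.7 kcal/mol, a barrier's own median move is 12.4 kcal/mol: twice as much or more; what is counted is what the change of the kind of energy does to a pair's gap, not the error of the harmonic treatment.

Here the gap moves by 0.1 kcal/mol, which is within the allowance of 1.2 kcal/mol; and the order stands: the lower barrier is the vinyl member's in electronic energy and in free energy.

How often such an estimate holds was counted on some computed cases of the class; for further cases it may hold less often.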